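`CC(C)S(=O)(=O)[N:1]=[S@:2](C)[CH2:7][CH3:3]`

H3-N1 forms, and H3-C3 and C7-S2 break, in this reaction: `CC(C)S(=O)(=O)[N:1]=[S@:2](C)[CH2:7][CH3:3]>>[CH2:3]=[CH2:7].CC(C)S(=O)(=O)[NH:1][S:2]C`.

The step drawn here, read from left to right, is a syn elimination of a sulfilimine over five centres, the nitrogen taking the beta hydrogen, giving an alkene and a sulfenamide.

What is the starting molecule? It is a sulfilimine whose sulfur, S2, carries three partners: a methyl group, an ethyl group bound through C7, and N1 by a bond drawn double. N1 carries the isopropylsulfonyl group. C3 is the methyl end of the ethyl group, and H3 is one of its three hydrogens.

What happens between the named atoms? H3 passes from C3 to N1. C3-C7 rises to a double bond.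

What comes out? Two molecules do. One is ethene, `[CH2:3]=[CH2:7]`, built on C3 and C7. The other is the sulfenamide `C[S:2][NH:1]S(=O)(=O)C(C)C`, in which N1 holds the former H3, the sulfonyl group and S2, and S2 holds N1 and the methyl group. The sulfur-nitrogen bond drawn double in the reactant is drawn single in this product.

Barriers are heights above the reactant at its lowest located minimum; the level is B3LYP-D3(BJ)/def2-SVP throughout, and the kind of energy is electronic; nothing was optimised in a solvent model: the gas-phase geometries are kept, and the energy in such a model is computed on them as they are.

This step's barrier stands at 25.2 kcal/mol in the gas phase and at 26.8 kcal/mol in a conductor-like polarizable continuum model of acetonitrile, and the shift is +1.6 kcal/mol.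

With 75 steps of this class counted, the shift of the barrier has +3.2 kcal/mol as its median and +1.2 kcal/mol to +4.6 kcal/mol as the span of eight in ten; this step belongs to those counted and lies within that span.

If a further step of this class is in question, add 3.2 kcal/mol to its barrier in the gas phase to estimate the one in the conductor-like model of acetonitrile, plus or minus 2.0 kcal/mol, the farthest that the span runs from its median; the margin is as wide as the shift scatters in the class and says nothing of a model's accuracy; more than half of the median shift is margin here (2.0 kcal/mol of 3.2 kcal/mol): the direction carries to a further step, the size much less so.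

For the step at hand, 25.2 kcal/mol plus 3.2 kcal/mol gives 28.4 kcal/mol; computed in the conductor-like model of acetonitrile, the barrier is 26.8 kcal/mol; the gap, 1.6 kcal/mol, lies inside the margin; the barrier in the gas phase, left as it is, lies just as far from the value computed in the conductor-like model of acetonitrile, 1.6 kcal/mol. With the geometries unchanged, a better level, ωB97M-V/def2-TZVP, gives this step a gas-phase barrier of 34.3 kcal/mol.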